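In `FC(F)(F)OC[C:5]#[CH:3].C[S:2][OH:7]>>C[S@@:2](/[CH:3]=[CH:5]/COC(F)(F)F)=[O:7]`, two bonds have to be made, C5-H7 and C3-S2, and one has to be broken, O7-H7: H7 leaves O7 for C5, and S2 bonds to C3. The two molecules end up in a single product, and no fragment is lost. The alkyne is a terminal one. C3 is its end carbon and carries one hydrogen, while C5, the other carbon of the triple bond, carries a methylene group. That methylene group is bonded to an ether oxygen, and the oxygen to a trifluoromethyl group, which leaves the trifluoromethyl group separated from C5 by the methylene carbon and the ether oxygen. The other molecule is methanesulfenic acid, in which S2 carries a methyl group and O7, and O7 carries H7. The product is a vinyl sulfoxide. Its C5-C3 link is a double bond, drawn with S2 on C3 trans to the methylene group on C5; C3 bears S2 and its hydrogen, and C5 bears the former H7 and the methylene group. S2 is a stereogenic centre, with O7 now doubly bonded to it.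

We have computed 30 reactions of this reaction's class ourselves and counted them into a card (the numbers of one class's reactions, counted together); as drawn, each of them is a syn addition of a sulfenic acid to an alkyne over five centres, giving the vinyl sulfoxide; they all pair a terminal alkyne with methanesulfenic acid or another sulfenic acid; where a reaction has more than one path, the card counts the one that forms the new stereogenic double bond in the (E) form; they have 6 to 12 non-hydrogen atoms in all. Electronic energies throughout, at ωB97M-V/def2-TZVP//B3LYP-D3(BJ)/def2-SVP in the gas phase; barriers are measured from the separated molecules. The card's barriers have a median of 14.8 kcal/mol; eight of ten lie between 10.9 kcal/mol and 16.9 kcal/mol. On its own members, one left out at a time, the card's estimate errs by 1.7 kcal/mol on the mean and stays within two kcal/mol for 60% of them. Without this reaction in the count the card's median, its estimate, is 14.9 kcal/mol. Computed for this reaction itself, the barrier is 11.0 kcal/mol. Of the card's barriers eight in ten fill a range, and this one lies at its lower edge, within 0.1 kcal/mol of that end. By 3.9 kcal/mol the estimate is too high: a miss larger than the card's mean error, 1.7 kcal/mol. At the saddle point, C5-H7 spans 1.43 Å to 1.56 Å over the card's middle eight tenths, is estimated at 1.46 Å and calculated at 1.58 Å; C3-S2 spans 2.31 Å to 2.37 Å over the card's middle eight tenths, is estimated at 2.34 Å and calculated at 2.32 Å; O7-H7 spans 1.10 Å to 1.17 Å over the card's middle eight tenths, is estimated at 1.16 Å and calculated at 1.09 Å.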